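`CS[C:8](=[S:3])[O:4][c:5]1cccc(Br)c1`

Two bonds carry this case, C5-O4 and C5-S3, and both stand in the drawn reaction `CS[C:8](=[S:3])[O:4][c:5]1cccc(Br)c1>>CS[C:8]([S:3][c:5]1cccc(Br)c1)=[O:4]`. C5-O4 breaks. C5-S3 forms. C5, a carbon of the bromine-bearing ring, thereby moves from O4 to S3. Both of those atoms are attached to C8, which also carries a sulfur with a methyl group. O4-C8 rises to a double bond and C8-S3 drops to a single bond, as the two drawings show. As drawn, from left to right, this step is a 1,3 shift of an aryl group from oxygen to sulfur in O-aryl thiono compounds.

The structures settle which atoms change partners, and they leave the energies open. How high does the saddle point between these two structures lie? Does that height depend on the level of theory applied to fixed geometries, and by how much? And where does the step end, relative to its start?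

A barrier for one saddle point can be quoted as several numbers, each correct for its own convention, and the convention therefore comes ahead of the value. For this discussion, what follows is electronic energy at ωB97M-V/def2-TZVP on geometries from B3LYP-D3(BJ)/def2-SVP in the gas phase, with each barrier counted from the reactant at its lowest located minimum, wherever nothing else is named. On that convention, the calculation gives a barrier of 41.1 kcal/mol at ωB97M-V/def2-TZVP//B3LYP-D3(BJ)/def2-SVP in the gas phase, in electronic energy, above the reactant at its lowest located minimum.

That value is one entry among several for this saddle point. Turning to the level of theory, level after level on the same structures (the saddle point and the minima on both sides, from B3LYP-D3(BJ)/def2-SVP), the barrier in electronic energy above the reactant at its lowest located minimum in the gas phase reads 39.8 kcal/mol at B3LYP-D3(BJ)/def2-SVP, 39.2 kcal/mol at B3LYP/6-31G(d), 40.7 kcal/mol at PBE0-D3(BJ)/def2-SVP, 38.3 kcal/mol at PBE0-D3(BJ)/def2-TZVP and 41.1 kcal/mol at ωB97M-V/def2-TZVP. Each entry can be read against the level that supplied the geometries, and this discussion stays with the shifts themselves, offering no cause for any of them. From B3LYP-D3(BJ)/def2-SVP to B3LYP/6-31G(d)//B3LYP-D3(BJ)/def2-SVP the barrier, counted from the reactant at its lowest located minimum, moves by 0.6 kcal/mol: the two values count as about the same; both barriers are in electronic energy in the gas phase. Next, from B3LYP-D3(BJ)/def2-SVP to PBE0-D3(BJ)/def2-SVP//B3LYP-D3(BJ)/def2-SVP the barrier, counted from the reactant at its lowest located minimum, moves by 0.9 kcal/mol: the two values count as about the same; both barriers are in electronic energy in the gas phase. In a third comparison, from B3LYP-D3(BJ)/def2-SVP to PBE0-D3(BJ)/def2-TZVP//B3LYP-D3(BJ)/def2-SVP the barrier, counted from the reactant at its lowest located minimum, falls by 1.5 kcal/mol; both barriers are in electronic energy in the gas phase. The comparison gives no ruling on which of these levels is right.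

That leaves the end of the path, at the structure with the aryl group on sulfur. The step has a reaction energy of -13.4 kcal/mol at B3LYP-D3(BJ)/def2-SVP in the gas phase, in electronic energy, between the minima at the two ends of the path. The step shows a reaction energy of -14.7 kcal/mol at ωB97M-V/def2-TZVP//B3LYP-D3(BJ)/def2-SVP in the gas phase, in electronic energy, between the minima at the two ends of the path.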